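For the step `Fc1cccc(/[CH:5]=[S+:2]/[O-:6])c1.CS[CH:4]=[CH2:3]>>CS[C@H:4]1[O:6][S:2][C@H:5](c2cccc(F)c2)[CH2:3]1`, which bonds change between which atoms, what is its barrier in two kinds of calculation, and what does that say for a next step of the same class? The step drawn here, read from left to right, is a 1,3-dipolar cycloaddition of a sulfine (a thiocarbonyl oxide) to an alkene. Two bonds have to be made, C5-C3 and O6-C4, and none has to be broken outright: C5-S2 drops to a single bond, and C3-C4 drops to a single bond. The sulfine is a chain of three atoms, C5, S2 and O6. C5 carries one hydrogen and a benzene ring, and that ring has a fluorine atom in the meta position relative to C5. S2 carries the formal positive charge and O6 the formal negative charge, and O6 stands trans to the benzene ring across the C5-S2 double bond. The alkene is methyl vinyl sulfide. Its C4 carries one hydrogen and the sulfur of a methylthio group, and its C3 is the unsubstituted methylene end, with two hydrogens. The labels give the orientation of the addition: the carbon end of the sulfine, C5, joins the methylene end C3, and the oxygen end, O6, joins C4, the carbon with the methylthio group. The product is a neutral five-membered ring running O6, S2, C5, C3, C4, with no formal charge left on S2 or O6. C4 now bears O6 and the methylthio group, C5 bears S2 and the benzene ring, and C3 is a ring methylene between them. C4 and C5 are stereocentres, each with its one hydrogen. The fluorine atom and the methyl group on sulfur take part in no bond change as drawn. On geometries from B3LYP-D3(BJ)/def2-SVP throughout: electronic energies in the gas phase, with barriers from the complex of the two partners. The path computed for this step runs through the exo saddle point. Counted from the separated molecules this step's barrier at B3LYP-D3(BJ)/def2-SVP is 1.7 kcal/mol: the two first bind to a complex 11.6 kcal/mol below them, and it is from that complex that the climb to the saddle point starts; so the barriers here count from it. The depth of the complex is no sharp number here: in a double-zeta basis close partners borrow each other's basis functions, and that lowers both the complex and the transition state by a few kcal/mol against the separated molecules. This step's barrier is 13.3 kcal/mol at B3LYP-D3(BJ)/def2-SVP and 18.8 kcal/mol at ωB97M-V/def2-TZVP: it moves by +5.5 kcal/mol. Of its class 450 steps are computed alike: for them that move has a median of +8.0 kcal/mol, and eight of ten lie between +7.0 kcal/mol and +8.9 kcal/mol: this step lies under the lower end of that span. Add the class's median to a barrier at B3LYP-D3(BJ)/def2-SVP: in eight of ten or more of these steps the sum lay within 1.0 kcal/mol of the barrier at ωB97M-V/def2-TZVP; on a next step of the class allow for as much. For this step the sum did not come within the allowance: 21.3 kcal/mol, 2.5 kcal/mol from its barrier at ωB97M-V/def2-TZVP; taken as it is, the barrier at B3LYP-D3(BJ)/def2-SVP misses that at ωB97M-V/def2-TZVP by 5.5 kcal/mol; this step is itself among the 450 steps counted.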